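I start with the drawing, and with the groups on or next to the reacting atoms: `C[C:6](C)([C:9]#[CH:3])[O:2][S@@:8](=O)C#N>>C[C:6](C)=[C:9]=[CH:3][S@:8](=O)(C#N)=[O:2]`. As drawn, from left to right, this step is a [2,3] rearrangement of a propargyl sulfinate to an allenyl sulfone. C6 carries two methyl groups, the alkyne carbon C9 and the oxygen O2. C9 is triply bonded to C3, the alkyne end, which bears one hydrogen. O2 links C6 to the sulfur S8, and S8 also bears a second, doubly bonded oxygen and a cyano group. The C6-O2 bond breaks and a new C3-S8 bond forms. The C3-C9 triple bond becomes a double bond, C9-C6 rises to a double bond, and O2-S8 rises to a double bond. In the product, S8 is a sulfone sulfur with O2 as one of its two doubly bonded oxygens, and C6, C9 and C3 make up the allene. S8 starts with one bond to carbon, that of the cyano group, and ends with two. At the saddle point the reacting atoms C3, C9, C6, O2 and S8 form a ring of five atoms. A barrier is counted from the reactant at its lowest located minimum; the barriers told here are electronic energies, all at B3LYP-D3(BJ)/def2-SVP; nothing was optimised in a solvent model: the gas-phase geometries are kept, and the energy in such a model is computed on them as they are. The barrier of this step is 29.5 kcal/mol in the gas phase, 27.7 kcal/mol in a conductor-like polarizable continuum model of toluene; that makes a shift of -1.8 kcal/mol. Looking at all 79 counted steps of this class, the median shift of the barrier is -1.0 kcal/mol; eight of ten lie between -1.6 kcal/mol and -0.7 kcal/mol; this step, itself counted, lies below that span. Where a further step of this class comes in, the barrier in the gas phase less 1.0 kcal/mol serves as the estimate of the one in the conductor-like model of toluene, in most cases within 0.6 kcal/mol (so far does the span reach from its median); the margin speaks of the shift alone and leaves open whether the continuum model is right; more than half of the median shift is margin here (0.6 kcal/mol of 1.0 kcal/mol): the direction carries to a further step, the size much less so. This step's barrier by the rule is 29.5 kcal/mol less 1.0 kcal/mol, which is 28.5 kcal/mol; the barrier computed in the conductor-like model of toluene is 27.7 kcal/mol, a distance of 0.8 kcal/mol, outside the margin; without the 1.0 kcal/mol of the rule the gap is 1.8 kcal/mol.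

How often such an estimate holds was counted on some computed cases of the class; for further cases it may hold less often.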